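Which bonds have to be made and which broken between the labelled atoms of `CC/[CH:2]=[N+:3](/C)[O-:4].C[CH:8]=[S:5]>>CC[C@H:2]1[N:3](C)[O:4][C@@H:8](C)[S:5]1`? The step drawn here, read from left to right, is a 1,3-dipolar cycloaddition of a nitrone to a thiocarbonyl group. Two bonds have to be made, C2-S5 and O4-C8, and the drawing shows no bond lost outright: C2-N3 drops to a single bond, and S5-C8 drops to a single bond. The left side holds two molecules. One is a nitrone, in which C2 is the carbon end of the double bond to N3, with the formal positive charge on N3 and the formal negative charge on O4. The other is a thioaldehyde, with C8 doubly bonded to S5. C2 bears an ethyl group and a hydrogen; C8 bears a methyl group and a hydrogen. The right side holds one molecule, a saturated five-membered ring running C2, N3, O4, C8, S5, with no formal charges. C2 and C8 are stereocentres there, each with the configuration as drawn. Geometries, harmonic frequencies and energies are all computed at B3LYP-D3(BJ)/def2-SVP in the gas phase; in this class two molecules become one; each reaction energy is the difference between the separate, relaxed molecules of the two sides: what the product side has, less what the reactant side has; free energies are for ideal gases at 298.15 K, each species at 1 atm. For this step the calculation gives a reaction energy of -30.1 kcal/mol in electronic energy and of -13.1 kcal/mol in free energy: its correction is +17.0 kcal/mol. +14.5 kcal/mol is the entropy term by itself: two freely moving molecules have become one, which trades translation and rotation for vibration; the rest of the correction, +2.5 kcal/mol, is zero-point energy and thermal enthalpy. Leaving the class aside and counting all 22,021 computed steps in which two molecules become one, none larger than 28 non-hydrogen atoms, the corrections have their median at +18.1 kcal/mol; +16.1 kcal/mol to +19.7 kcal/mol holds four in five; for a similar step of a class not counted here: add 18.1 kcal/mol to its electronic reaction energy; margin 2.0 kcal/mol. The margin is too narrow for some kinds of joining, though, whose correction is only about 15 kcal/mol. Within the class, over 40 counted steps, the correction has its median at +16.9 kcal/mol; +15.8 kcal/mol to +17.7 kcal/mol holds four of five; this step's own correction lies inside that range. The reaction energy in free energy of a further step of this class is estimated by its electronic reaction energy plus 16.9 kcal/mol, the margin being 1.1 kcal/mol (how far that range reaches from its median); the two margins come from how far the corrections scatter; the error of the level itself is in neither. For this step the coarser estimate is -12.0 kcal/mol, the computed value -13.1 kcal/mol: 1.1 kcal/mol away, inside the coarser rule's margin of 2.0 kcal/mol. By the class's rule the estimate is -30.1 kcal/mol plus 16.9 kcal/mol, or -13.2 kcal/mol: a gap of 0.1 kcal/mol to the computed -13.1 kcal/mol, inside that rule's margin of 1.1 kcal/mol; on this step the class's rule is the closer of the two.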